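Question: how far along its path does the saddle point of this step lie, and where does that place the step among others of its class?

At the reactant end of the path, before any bond has started to change, the pyrone and the alkyne are two separate molecules. The step as drawn is `O=c1o[cH:8][c:1](C(F)(F)F)[cH:4][cH:6]1.CC(C)(C)[C:7]#[CH:2]>>CC(C)(C)[C:7]1=[CH:2][C@H:8]2OC(=O)[C@@H:6]1[CH:4]=[C:1]2C(F)(F)F`. The step drawn here, read from left to right, is a Diels-Alder reaction of a 2-pyrone with an alkyne.

The pyrone `O=c1[cH:6][cH:4][c:1](C(F)(F)F)[cH:8]o1` is a six-membered ring of five carbons and one oxygen. Starting from the ring oxygen, the ring runs through C8, C1, C4 and C6 to the carbonyl carbon, which closes it by its bond to the ring oxygen. C8 carries a hydrogen and is bonded to the ring oxygen. C1 is bonded to C8 and carries the trifluoromethyl group. C4 carries a hydrogen. C6 carries a hydrogen and is bonded to the carbonyl carbon.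

The alkyne `[CH:2]#[C:7]C(C)(C)C` has a triple bond between C7 and C2. C2 is its terminal carbon and carries a hydrogen, and C7 carries the tert-butyl group.

The new bonds join the two ends of the carbon stretch C8, C1, C4, C6 to the two alkyne carbons. C6-C7 forms between the carbon bonded to the carbonyl carbon and the carbon bearing the tert-butyl group. C8-C2 forms between the carbon bonded to the ring oxygen and the terminal alkyne carbon. Of the four atoms that gain a new bond, C7 bears the tert-butyl group, and C6, C8 and C2 each bear a hydrogen. The trifluoromethyl group stands on C1, a neighbour of C8.

Within the old frameworks, C4-C1 rises to a double bond. C6-C4 drops to a single bond, and so does C1-C8. C7-C2 goes from a triple bond to a double bond. No bond breaks in this step as drawn. The ring oxygen and the carbonyl carbon stay bonded to each other and to C8 and C6, and they form a bridge in the bicyclic product `CC(C)(C)[C:7]1=[CH:2][C@H:8]2OC(=O)[C@@H:6]1[CH:4]=[C:1]2C(F)(F)F`. In that product the tert-butyl group stands on the double bond C7-C2, and the trifluoromethyl group stands on the double bond C4-C1.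

Energies are electronic, at B3LYP-D3(BJ)/def2-SVP in the gas phase, counted from the complex of the two partners; how far a bond has come means the share made of its change in Wiberg bond order between the path's two ends. 25.8 kcal/mol is the barrier, -31.1 kcal/mol the reaction energy. The saddle point in numbers: C6-C7 2.53 Å (bond order 0.23) and C8-C2 2.06 Å (bond order 0.41). 33%: so far, on the mean, the two forming bonds have come at the saddle point; over 234 steps of the class, computed alike, the median is 33%, and the middle eight tenths run from 31% to 35%: this step lies inside that span. Cut in two at their median reaction energy, -32.0 kcal/mol, these steps part so: the more downhill half has its saddle points at a median of 32%, the other half at 34%: in this class the bonds have come less far at the saddle points of the more downhill steps; this step is of the less downhill half. Three classes, computed alike and ordered by their median reaction energies, each with that median and, behind it, the median of how far the bonds have come at its saddle points: a 1,3-dipolar cycloaddition of a nitrile ylide to an alkyne, 94 steps: -88.7 kcal/mol, 18%; this step's class, 234 steps: -32.0 kcal/mol, 33%; a loss of dinitrogen from a 2,5-disubstituted tetrazole to a nitrile imine, 278 steps: +19.6 kcal/mol, 68%. Within 2 points of the median of this step's class: there lie eight of ten or more of its steps, and so much a next step of the class has to allow for; less far the more downhill that next step is.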